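What actually happens, bond by bond, when `CCO[C@H:2](C)[CH2:1][N+:3](C)(C)[O-:9]` comes apart into `C=C(C)OCC` and `CN(C)O`?

The bonds to make and break can be read straight from the labels: H2-O9 forms, H2-C2 breaks, and C1-N3 breaks. C2-C1 rises to a double bond. Here is the whole change with its labels: `CCO[C@H:2](C)[CH2:1][N+:3](C)(C)[O-:9]>>CCO[C:2](C)=[CH2:1].C[N:3](C)[OH:9]`. Let us take the structures slowly. Draw the reactant and put your finger on C2. This carbon carries an ethoxy group, a methyl group, the hydrogen H2 and the methylene carbon C1. Move along to C1, and you reach N3, which carries two methyl groups and O9. As drawn, N3 has a formal plus charge and O9 a formal minus charge. Now look at the products. One of them holds C2 and C1 joined by a double bond, with the ethoxy group and the methyl group on C2. The other holds N3 with its two methyl groups and O9, and O9 now carries the former H2. So the hydrogen passes from carbon to oxygen, and the nitrogen parts from carbon.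

That leaves three questions for you to keep in mind. Where on the path does the transition state lie? How high is it? And do H2-C2 and H2-O9 change together or one after the other?

We can now walk along the path from the reactant end, and two conventions apply on the way. What follows is electronic energy at B3LYP-D3(BJ)/def2-SVP in the gas phase wherever nothing else is named, with each barrier counted from the minimum at the reactant end of the path. The bond orders are of Wiberg's kind, in the IAO basis.

On the climb the atoms to watch are H2, O9, C2, C1 and N3, and at 23% of the stretch of the path in which the bonds change the electronic energy at B3LYP-D3(BJ)/def2-SVP in the gas phase is 10.7 kcal/mol above the minimum at the reactant end of the path, with H2-O9 at 1.73 Å (bond order 0.10), H2-C2 at 1.11 Å (0.82), C1-N3 at 1.69 Å (0.78).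

Next, look for the top of the path and ask where it lies. The transition state comes at 61% of the stretch of the path in which the bonds change, and judged by how far the bond changes have come, the transition state is central.

How high is that top? The climb to it comes out as a 23.7 kcal/mol barrier in electronic energy above the minimum at the reactant end of the path at B3LYP-D3(BJ)/def2-SVP in the gas phase. Recomputing the energies gives a 32.6 kcal/mol barrier in electronic energy above the minimum at the reactant end of the path at ωB97M-V/def2-TZVP//B3LYP-D3(BJ)/def2-SVP in the gas phase.

Now turn to the two bonds at H2, the pair that passes the hydrogen from one atom to the other. Along the path H2-C2 and H2-O9 change together, and H2-C2 and H2-O9 are about equally far along at the transition state. Here are their midpoints on the path: H2-C2 reaches half of its change at 61% of the stretch of the path in which the bonds change, and H2-O9 reaches half of its change at 61% of that stretch.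

What about C1-N3, the other bond that breaks? C1-N3 reaches half of its change at 58% of that stretch.

And how does the path look as a whole? Along the path the bonds change in one stage.

Go on toward the product end of the path and look once more at H2, O9, C1 and N3. At 98% of the stretch of the path in which the bonds change the electronic energy at B3LYP-D3(BJ)/def2-SVP in the gas phase is 9.5 kcal/mol above the minimum at the reactant end of the path, with H2-O9 at 0.99 Å (bond order 0.80), H2-C2 at 1.97 Å (0.06), C1-N3 at 2.43 Å (0.08).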